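`COC/[CH:9]=[CH:4]\[CH2:7][O:1][C:6]#[N:3]`

What does swapping the methoxymethyl group on C9 for an isopropoxy group do to the barrier of this shift?

Good question, so let us begin with the drawings, before any energy comes in. The methoxymethyl member is `COC/[CH:9]=[CH:4]\[CH2:7][O:1][C:6]#[N:3]>>COC[C@H:9]([CH:4]=[CH2:7])[N:3]=[C:6]=[O:1]`, and the isopropoxy member is `CC(C)O/[CH:9]=[CH:4]\[CH2:7][O:1][C:6]#[N:3]>>CC(C)O[C@@H:9]([CH:4]=[CH2:7])[N:3]=[C:6]=[O:1]`. In both, a double bond joins C9 and C4, C7 carries O1, and O1 carries the cyano group of C6 and N3. The drawn change is that N3-C9 forms and O1-C7 breaks, with the reacting atoms in a ring of six atoms at the transition state. The varied group sits on C9, an atom that gains a bond. In the methoxymethyl member C9 carries a carbon, with the ether oxygen one atom away from C9; in the isopropoxy member C9 carries the oxygen itself.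

What would you expect from these structures alone? The forecaster pictured positive character on C9 during the loss of O1-C7. It reasoned that the oxygen on C9 of the isopropoxy member would feed electron density into that atom. The forecaster thought the methoxymethyl group would act as a plain alkyl substituent. The forecaster expected the isopropoxy member to have the clearly lower barrier, and it guessed a size for the gap.

What follows is electronic energy at ωB97M-V/def2-TZVP on geometries from B3LYP-D3(BJ)/def2-SVP in the gas phase, with each barrier counted from the reactant at its lowest located minimum, wherever nothing else is named. The blind forecast that the isopropoxy member would have the lower barrier holds: the barrier in electronic energy above the reactant at its lowest located minimum at ωB97M-V/def2-TZVP//B3LYP-D3(BJ)/def2-SVP in the gas phase for the isopropoxy member, 13.1 kcal/mol, is lower than that for the methoxymethyl member, 19.2 kcal/mol. On the size of the gap, the blind forecast of 4.0 kcal/mol for the gap by which the isopropoxy member would lie below the other, both barriers taken in electronic energy above the reactant at its lowest located minimum at ωB97M-V/def2-TZVP//B3LYP-D3(BJ)/def2-SVP in the gas phase, came out 2.1 kcal/mol too small. In the calculation, the barrier in electronic energy above the reactant at its lowest located minimum at ωB97M-V/def2-TZVP//B3LYP-D3(BJ)/def2-SVP in the gas phase of the methoxymethyl member lies 6.1 kcal/mol above that of the isopropoxy member.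

Now the two transition states. Bond orders are Wiberg bond orders in the IAO basis, at B3LYP-D3(BJ)/def2-SVP. Start with N3-C9, the new bond at the atom that carries the varied group. In the optimised structures, N3-C9 at the transition state of the methoxymethyl member, 2.44 Å, is shorter than that bond at the transition state of the isopropoxy member, 2.71 Å. In terms of bond order, the share of its change in bond order that N3-C9 has made at the transition state of the methoxymethyl member, 17%, is larger than that at the transition state of the isopropoxy member, 9%.

Then turn to O1-C7, the bond that breaks. Its distance comes to an O1-C7 distance of 2.01 Å at the transition state of the methoxymethyl member, beside an O1-C7 distance of 2.04 Å at the transition state of the isopropoxy member. For this bond, the share of its change in bond order that O1-C7 has made at the transition state of the isopropoxy member, 59%, and that at the transition state of the methoxymethyl member, 57%, are about the same.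

Within each member the two bonds can be set against each other. O1-C7 is further along than N3-C9 at the transition state of the isopropoxy member, and at the transition state of the methoxymethyl member, N3-C9 is less advanced than O1-C7. Along the path, the transition state is early in both members.

At the product end of the path, the reaction energy in electronic energy between the reactant and the product, each at its lowest located minimum at ωB97M-V/def2-TZVP//B3LYP-D3(BJ)/def2-SVP in the gas phase for the methoxymethyl member, -29.0 kcal/mol, is lower than that for the isopropoxy member, -23.0 kcal/mol.

How does the barrier go with the N3-C9 distance at the transition state?

In this pair the lower barrier in electronic energy above the reactant at its lowest located minimum at ωB97M-V/def2-TZVP//B3LYP-D3(BJ)/def2-SVP in the gas phase goes with the longer N3-C9 distance at the transition state.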